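What actually happens to the bonds in `C[C@@:3]1(c2ccco2)[CH:2]=[CH:8][C:1]1=O>>C/[C:3](c1ccco1)=[CH:2]/[CH:8]=[C:1]=O`, and what does it cost?

Let's start with the bonds, reading the two drawings side by side. On the left, C1, C2, C3 and C8 make a four-membered ring. On the right that ring is gone: C1-C3 breaks. No bond forms between atoms that were apart. What changes elsewhere is the placing of the double bonds: C2-C3 rises to a double bond, C1-C8 rises to a double bond, and C8-C2 drops to a single bond. The oxygen stays on C1 throughout, and on the right it closes a chain of two adjacent double bonds running from C8 through C1.

The step drawn here, read from left to right, is an electrocyclic ring opening of a cyclobutenone to a vinylketene.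

Now look at what sits on the reacting atoms. C3 carries a methyl group and a furan ring beside its two ring bonds. C1 carries the oxygen. C2 and C8 carry one hydrogen each. The bond that breaks therefore joins a carbonyl carbon to a carbon with two substituents.

One convention for what comes next: bond orders are Wiberg bond orders in the IAO basis and charges are IAO charges, at B3LYP-D3(BJ)/def2-SVP.

So here are the open questions. How long is C1-C3 at the saddle point, and how far has it gone there? What are the other ring bonds doing meanwhile? Does charge gather at either end of the breaking bond? How high is the saddle point, and where does the step end?

Take the breaking bond. The optimised structures have C1-C3 measuring 1.60 Å at the reactant end of the path and C1-C3 measuring 2.14 Å at the transition state. In the calculation we also find a C1-C3 bond order of 0.37, and C1-C3 has covered 60% of the way to its product bond order.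

What about the rest of the ring? The same structure carries a C1-C8 bond order of 1.30, a C2-C3 bond order of 1.24 and a C8-C2 bond order of 1.49.

Does charge move between the two carbons as they part? Start from C1 with a charge of 0.38 e at the reactant end of the path and C3 with a charge of -0.02 e. Next comes C1 with a charge of 0.40 e at the transition state, beside C3 with a charge of -0.07 e.

Where does that put the saddle point between the two ends? This is a late transition state. As for the course of the change, along the path the bonds change in one stage.

Now the height. For the energies, the setting, unless another is named: electronic energy, ωB97M-V/def2-TZVP//B3LYP-D3(BJ)/def2-SVP, the gas phase; a barrier is measured from the minimum at the reactant end of the path.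

How much does the answer depend on the method? One set of structures, the saddle point and the minima on both sides as optimised at B3LYP-D3(BJ)/def2-SVP, gives a barrier in electronic energy above the minimum at the reactant end of the path in the gas phase of 24.1 kcal/mol at B3LYP-D3(BJ)/def2-SVP, 24.3 kcal/mol at B3LYP-D3(BJ)/6-31G(d), 22.6 kcal/mol at B3LYP-D3(BJ)/def2-TZVP, 28.7 kcal/mol at M06-2X/6-31G(d) and 28.7 kcal/mol at ωB97M-V/def2-TZVP.

And what does a continuum medium do? At B3LYP-D3(BJ)/def2-SVP, in electronic energy, a conductor-like polarizable continuum model of acetonitrile in place of the gas phase raises the barrier, counted from the minimum at the reactant end of the path, by 1.3 kcal/mol. Then the other medium: at B3LYP-D3(BJ)/def2-SVP, in electronic energy, a conductor-like polarizable continuum model of toluene in place of the gas phase moves the barrier, counted from the minimum at the reactant end of the path, by 0.7 kcal/mol, which counts as about the same.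

Where does the open chain end up relative to the ring? The step closes with a reaction energy in electronic energy between the minima at the two ends of the path at ωB97M-V/def2-TZVP//B3LYP-D3(BJ)/def2-SVP in the gas phase that comes to -5.6 kcal/mol.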